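What does this step do to its atoms, and what barrier belongs to it?

Start with the drawing: `N#CC[C@@H:6]1[CH:8]=[CH:4][O:1]1>>N#CC/[CH:6]=[CH:8]/[CH:4]=[O:1]`. The step drawn here, read from left to right, is a four-electron ring opening of a 2H-oxete.

On the left, C6 carries a cyanomethyl group and one hydrogen and is a stereocentre. It is bonded to the ring oxygen O1 and to C8. C8 and C4 each carry one hydrogen and share the ring's double bond, and C4 is bonded to O1, which completes the four-membered ring. On the right stands an open chain ending in an aldehyde, with C4 as its carbonyl carbon and O1 as its oxygen. O1-C6 breaks. O1-C4 rises to a double bond, C8-C6 rises to a double bond, drawn trans, and C4-C8 drops to a single bond. In the product C6 is no stereocentre, and the cyanomethyl group stands on a doubly bonded carbon.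

All barriers rest on electronic energies from B3LYP-D3(BJ)/def2-SVP; a solvent model enters by single points alone, on the geometries optimised in the gas phase; the zero of every barrier is the reactant at its lowest located minimum. This step's barrier stands at 25.4 kcal/mol in the gas phase and at 24.4 kcal/mol in a conductor-like polarizable continuum model of toluene; that makes a shift of -1.0 kcal/mol. Taking the 318 counted steps of the class together, eight of ten shifts lie from -1.3 kcal/mol to -0.4 kcal/mol, around a median of -0.9 kcal/mol; this step, itself counted, lies within that span. Should a further step of the class come up, the class's rule gives that step's barrier in the conductor-like model of toluene as the one in the gas phase less 0.9 kcal/mol, in most cases within 0.5 kcal/mol (so far does the span reach from its median); no error of a continuum model is in that margin, only the spread of the shift; the margin of this class is larger than half of its median shift (0.5 kcal/mol against 0.9 kcal/mol): in eight of ten counted steps the barrier shifts the same way, by -1.3 kcal/mol at one end and -0.4 kcal/mol at the other. Taking this step as the case, 25.4 kcal/mol less 0.9 kcal/mol is 24.5 kcal/mol; computed in the conductor-like model of toluene, the barrier is 24.4 kcal/mol; the gap, 0.1 kcal/mol, lies inside the margin; with nothing taken off the gap would be 1.0 kcal/mol.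

How often such an estimate holds was counted on some computed cases of the class; for further cases it may hold less often.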